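Study note, one step to keep straight: `CC(=O)OC[C:7]1=[C:4](C(F)(F)F)[C@H:6]2CC[C@@H:1]1[C:8]2=[O:2]>>CC(=O)OC[C:7]1=[CH:1]CC[CH:6]=[C:4]1C(F)(F)F.[C-:8]#[O+:2]`.

First, the forecaster pictured C8 leaving with O2 as carbon monoxide while both bonds to the bridgeheads broke in a single event.

As drawn, from left to right, this step is a cheletropic loss of carbon monoxide from a cyclic ketone to a diene.

Reading the drawing: C1 and C6 are the bridgeheads, and C8 is the one-carbon carbonyl bridge between them. C7 and C4 form the alkene bridge, with C7 bonded to C1 and C4 bonded to C6. Two unlabelled methylene carbons link the bridgeheads on the remaining side. The trifluoromethyl group sits on C4 and the acetoxymethyl group on C7. Two bonds break, C6-C8 and C1-C8. On the way to the product, C6-C4 and C7-C1 each rise to a double bond and C4-C7 drops to a single bond. C8-O2 goes from the double bond of the ketone to the triple bond of carbon monoxide. In the product, C1 and C6 are alkene carbons of the diene.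

The forecaster reasoned that the leaving fragment would be stabilised by its carbon-oxygen triple bond and that the diene would gain conjugation. The forecaster judged the height of the barrier from a bridged ketone losing carbon monoxide with a substituted alkene assisting. Neither breaking bond should be severed at the transition state. The substituents were thought to act on the two bonds unequally. The forecaster reasoned that the trifluoromethyl group on C4 would withdraw electron density from the alkene end next to C6. The acetoxymethyl group on C7 was thought to be roughly neutral. The forecaster expected C6-C8 to stretch a bit further than C1-C8. Both bonds should be roughly half broken at the transition state with the diene only partly formed, and the forecaster judged that picture central.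

Now to the calculation, geometry to begin with. Start with the bridgehead bond on the trifluoromethyl side, where the calculation has a C6-C8 distance of 1.55 Å at the reactant end of the path and a C6-C8 distance of 2.07 Å at the transition state. The forecast of 2.22 Å for C6-C8 is 0.15 Å longer than the calculated value and counts as a hit. The other bridgehead bond runs from a C1-C8 distance of 1.55 Å at the reactant end of the path to a C1-C8 distance of 2.12 Å at the transition state. The forecast of 2.08 Å for C1-C8 is 0.04 Å shorter than the calculated value and counts as a hit. Side by side, C1-C8 at the transition state, 2.12 Å, is longer than C6-C8, 2.07 Å. The optimised structure has a single imaginary frequency of 481i cm-1. C6-C8 makes up 56% of the stretching of the two breaking bonds in the imaginary mode, and C1-C8 makes up 44% of the stretching of the two breaking bonds in the imaginary mode.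

The next question is the energy of the step. Unless something else is named, an energy here is an electronic energy at ωB97M-V/def2-TZVP on geometries from B3LYP-D3(BJ)/def2-SVP in the gas phase, and a barrier is counted from the minimum at the reactant end of the path. The step comes with a 3.5 kcal/mol reaction energy in electronic energy between the minima at the two ends of the path at ωB97M-V/def2-TZVP//B3LYP-D3(BJ)/def2-SVP in the gas phase. For the climb, the calculation gives a barrier in electronic energy above the minimum at the reactant end of the path at ωB97M-V/def2-TZVP//B3LYP-D3(BJ)/def2-SVP in the gas phase that comes to 36.0 kcal/mol. The blind forecast of 33.0 kcal/mol for the barrier in electronic energy above the minimum at the reactant end of the path at ωB97M-V/def2-TZVP//B3LYP-D3(BJ)/def2-SVP in the gas phase lies 3.0 kcal/mol under the calculated value.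

Last comes the state of the bonds at the top of that climb. By bond order is meant the Wiberg bond order in the IAO basis, by charge the IAO charge, at B3LYP-D3(BJ)/def2-SVP. How far along is each bond? The bond order of C6-C8 at the transition state, 0.41, and that of C1-C8, 0.38, are about the same. C6-C8 has made 55% of its change in bond order at the transition state, and C1-C8 has made 58% of its change in bond order. At the transition state, C1-C8 and C6-C8 are about equally far along. Around the ring, the computed structure shows C6-C4 with a bond order of 1.35 at the transition state, C7-C1 with a bond order of 1.38 and C4-C7 with a bond order of 1.34. The departing carbonyl has C8-O2 with a bond order of 2.25. For its carbon, the calculation pairs C8 with a charge of 0.41 e at the reactant end of the path with C8 with a charge of 0.21 e at the transition state. Along the path the bonds change in one stage, with a synchronicity of 0.97 at the transition state. On average the two breaking bonds stand at 56% of their change in bond order at the transition state. The blind forecast that the transition state would be central holds: this is a central transition state.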